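`N#Cc1cccc([N:3]=[N+:8]=[N-:9])c1.O=C(C(F)(F)F)[CH:1]=[CH2:6]`

The single change: the group on N3. One azide carries 3-cyanophenyl, `N#Cc1cccc(N=[N+]=[N-])c1`, the other pentafluorophenyl, `[N-]=[N+]=Nc1c(F)c(F)c(F)c(F)c1F`, and the partner in both is `C=CC(=O)C(F)(F)F`. The 3-cyanophenyl member, drawn with its labels: `N#Cc1cccc([N:3]=[N+:8]=[N-:9])c1.O=C(C(F)(F)F)[CH:1]=[CH2:6]>>N#Cc1cccc([N:3]2[N:8]=[N:9][CH2:6][C@@H:1]2C(=O)C(F)(F)F)c1`. Two bonds form, N3-C1 and N9-C6, and a ring of five atoms closes through N3, N8, N9, C6 and C1. C1-C6 drops to a single bond, and N3-N8 drops to a single bond as well. Both ends of the azide chain take part, N3 at one end and N9 at the other, with N8 between them. The changed group stands directly on N3, an atom that gains a bond, and N9 lies two bonds away from N3 along the chain. The partner is untouched by the swap: C1 carries the carbonyl group with its trifluoromethyl group, and C6 is the methylene end, in both members.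

Open questions. What does the swap do to the barrier? What goes on at the transition state around N3, and around N9? Do the charges on the reacting atoms differ? Where does the step end in energy?

Barrier to begin with. The setting, unless another is named: electronic energy, ωB97M-V/def2-TZVP//B3LYP-D3(BJ)/def2-SVP, the gas phase, with a barrier measured from the separated molecules. For this pair, from the 3-cyanophenyl member to the pentafluorophenyl member the barrier in electronic energy above the separated molecules at ωB97M-V/def2-TZVP//B3LYP-D3(BJ)/def2-SVP in the gas phase goes down by 1.5 kcal/mol, from 16.9 kcal/mol to 15.4 kcal/mol.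

Now each transition state, taken bond by bond. By bond order is meant the Wiberg bond order in the IAO basis, by charge the IAO charge, at B3LYP-D3(BJ)/def2-SVP. The group stands on N3. The bond to ask about to begin with is N3-C1, then N9-C6. How far has each of them come? At the transition state of the 3-cyanophenyl member, N3-C1 is less advanced than N9-C6. Now the other azide: at the transition state of the pentafluorophenyl member, N3-C1 is less advanced than N9-C6. And where on the path do the two saddle points sit? The transition state is early in both members. Next, the shares of bond change and the charges on the reacting atoms, member against member: the two members are about the same in the share of its change in bond order that N3-C1 has made, the share of its change in bond order that N9-C6 has made, the charge on N3, the charge on N9, the charge on C1 and the charge on C6, all at the transition state.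

The step ends in the ring products `N#Cc1cccc([N:3]2[N:8]=[N:9][CH2:6][C@@H:1]2C(=O)C(F)(F)F)c1` and `O=C([C@@H:1]1[CH2:6][N:9]=[N:8][N:3]1c1c(F)c(F)c(F)c(F)c1F)C(F)(F)F`, each with its aryl group still on N3. How do the two reaction energies stand? The reaction energy in electronic energy between the separate, relaxed molecules of the two sides at ωB97M-V/def2-TZVP//B3LYP-D3(BJ)/def2-SVP in the gas phase for the 3-cyanophenyl member, -27.0 kcal/mol, and that for the pentafluorophenyl member, -27.0 kcal/mol, are about the same. Back to the barrier for one closing line: the barrier in electronic energy above the separated molecules at B3LYP-D3(BJ)/def2-SVP in the gas phase for the 3-cyanophenyl member, 9.6 kcal/mol, is higher than that for the pentafluorophenyl member, 8.0 kcal/mol.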